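`CC/[N+:1]([O-:9])=[CH:7]/c1ccccc1.FC(F)(F)[C:8]#[CH:2]`

A bench chemist looks at this step and sees two new bonds to make, C7-C2 and O9-C8, in `CC/[N+:1]([O-:9])=[CH:7]/c1ccccc1.FC(F)(F)[C:8]#[CH:2]>>CC[N:1]1[O:9][C:8](C(F)(F)F)=[CH:2][C@@H:7]1c1ccccc1`. Nothing has to be broken outright. C7-N1, drawn as a double bond in the nitrone on the left, drops to a single bond, and C2-C8, drawn as a triple bond, is a double bond on the right. The ethyl group stays on N1, the phenyl group stays on C7, and the trifluoromethyl group stays on C8, the alkyne carbon that picks up O9. The terminal alkyne carbon C2 picks up C7.

As drawn, from left to right, this step is a 1,3-dipolar cycloaddition of a nitrone to an alkyne.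

The calculation locates a saddle point for this step, with the reacting atoms in a ring of five atoms, and that structure and the minima on both sides were optimised at B3LYP-D3(BJ)/def2-SVP. The other two levels are single points on those structures. Anyone planning this reaction has two questions: how high is the barrier, and how far does the number move when the level changes?

For what comes next, unless the sentence names something else, read every energy as electronic energy at B3LYP-D3(BJ)/def2-SVP in the gas phase and every barrier as measured from the separated molecules. Start with the level that keeps the basis set of the optimisation and swaps the functional. In electronic energy in the gas phase, the change from B3LYP-D3(BJ)/def2-SVP to PBE0-D3(BJ)/def2-SVP//B3LYP-D3(BJ)/def2-SVP lowers the barrier, counted from the separated molecules, by 1.6 kcal/mol. Next comes the level that swaps both the functional and the basis set. In electronic energy in the gas phase, the change from B3LYP-D3(BJ)/def2-SVP to ωB97M-V/def2-TZVP//B3LYP-D3(BJ)/def2-SVP raises the barrier, counted from the separated molecules, by 4.5 kcal/mol.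

With the shifts in hand, what are the barriers themselves? In the calculation, the barrier in electronic energy above the separated molecules in the gas phase, always with the saddle point and the minima on both sides as optimised at B3LYP-D3(BJ)/def2-SVP, comes to 7.3 kcal/mol at B3LYP-D3(BJ)/def2-SVP, 5.7 kcal/mol at PBE0-D3(BJ)/def2-SVP and 11.8 kcal/mol at ωB97M-V/def2-TZVP.

Now the other end of the step: how much energy comes out between the starting materials and the product? The calculation arrives at a -47.0 kcal/mol reaction energy between the separate, relaxed molecules of the two sides, in electronic energy at B3LYP-D3(BJ)/def2-SVP in the gas phase. The single point with the swapped functional yields a -54.7 kcal/mol reaction energy between the separate, relaxed molecules of the two sides, in electronic energy at PBE0-D3(BJ)/def2-SVP//B3LYP-D3(BJ)/def2-SVP in the gas phase. The single point with both swapped yields a -50.2 kcal/mol reaction energy between the separate, relaxed molecules of the two sides, in electronic energy at ωB97M-V/def2-TZVP//B3LYP-D3(BJ)/def2-SVP in the gas phase.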